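On seeing `C[C:5]1=[CH:9][C@@:2]2(C3OCCO3)[N:6]=[N:4][C@@H:7]1[N:11]=[N:8]2>>C[c:5]1[cH:7][n:4][n:6][c:2](C2OCCO2)[cH:9]1.[N:8]#[N:11]`, the forecaster reasoned that the bridge of N8 and N11 would leave as dinitrogen. The step drawn here, read from left to right, is a retro-Diels-Alder loss of dinitrogen from the bicyclic adduct of an azine and an alkyne. The drawing shows two bridgeheads, C2 and C7, joined by three bridges of two atoms each: N8 and N11, N6 and N4, and C9 and C5. Each bridge holds one double bond as drawn. C2 carries the dioxolane ring and no hydrogen, C7 carries a hydrogen, and C5 carries the methyl group. The two bonds that break are C7-N11 and N8-C2, the links of the nitrogen bridge to its bridgeheads. N11-N8 is drawn double in the reactant and triple in the free molecule `N#N`. What stays behind is `Cc1cnnc(C2OCCO2)c1`, a six-membered ring that bears the methyl group and the dioxolane ring. Its ring atoms are the two former bridgeheads and the four atoms of the other two bridges.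

The forecaster judged the driving force to be enormous. It reasoned that a bicyclic framework with two nitrogen-nitrogen double bonds would give way to an aromatic ring and to the triple bond of free dinitrogen. From so strongly downhill a step one would expect a low barrier. The forecaster inferred that the transition state would be early. The two bridgeheads were expected to differ. The forecaster argued that the more substituted bridgehead C2 would tolerate a developing partial radical or carbanion-like character better. It concluded that N8-C2 would be stretched a little more than C7-N11 at the transition state.

The geometry comes next, beginning at the bicyclic minimum, where the two bonds that break are the first thing to read. At that minimum the optimised structure has C7-N11 measuring 1.52 Å at the reactant end of the path and N8-C2 measuring 1.52 Å. The saddle point that connects the two ends of the path has C7-N11 measuring 1.69 Å at the transition state, and the forecast of 1.95 Å for C7-N11 was 0.26 Å too long. The same structure has N8-C2 measuring 1.69 Å, and the forecast of 2.02 Å for N8-C2 was 0.33 Å too long. C7-N11 at the transition state, 1.69 Å, and N8-C2, 1.69 Å, are about the same. This structure is a true saddle point of the energy surface: it carries a single imaginary frequency of 422i cm-1. The motion in that mode is shared between the two links to the bridgeheads. Of the stretching of the two breaking bonds in the imaginary mode, C7-N11 makes up 55%, and of the stretching of the two breaking bonds in the imaginary mode, N8-C2 makes up 45%. Along the path C7-N11 and N8-C2 change together, and the path has a single stage.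

The next question is how much energy the passage over this saddle point costs. The level is ωB97M-V/def2-TZVP//B3LYP-D3(BJ)/def2-SVP in the gas phase, the energies are given in electronic energy and a barrier is counted from the minimum at the reactant end of the path, unless something else is named. For the climb from the bicyclic minimum the calculation gives a 2.5 kcal/mol barrier at ωB97M-V/def2-TZVP//B3LYP-D3(BJ)/def2-SVP in the gas phase, in electronic energy, above the minimum at the reactant end of the path. The blind forecast of 9.0 kcal/mol for the barrier in electronic energy above the minimum at the reactant end of the path at ωB97M-V/def2-TZVP//B3LYP-D3(BJ)/def2-SVP in the gas phase was 6.5 kcal/mol too high. For the whole step the computed result is a reaction energy of -63.0 kcal/mol at ωB97M-V/def2-TZVP//B3LYP-D3(BJ)/def2-SVP in the gas phase, in electronic energy, between the minima at the two ends of the path.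

What remains is the electronic look of the saddle point, bond by bond. The charges are IAO charges and the bond orders are of Wiberg's kind, in the IAO basis, at B3LYP-D3(BJ)/def2-SVP. The two links to the nitrogen bridge carry a C7-N11 bond order of 0.70 at the transition state and an N8-C2 bond order of 0.69. Inside the bridge that departs, the saddle point has an N11-N8 bond order of 2.21. At C7 the ring bonds show a C7-N4 bond order of 1.06 and a C7-C5 bond order of 1.07. At C2 the ring bonds show a C2-N6 bond order of 1.04 and a C2-C9 bond order of 1.08. The two bridges that stay, each drawn with a double bond, have an N6-N4 bond order of 1.80 and a C5-C9 bond order of 1.71. The bridge nitrogens can be followed through their charges as well. The calculation places N11 with a charge of -0.08 e at the reactant end of the path, then N11 with a charge of -0.05 e at the transition state. Its partner has N8 with a charge of -0.08 e at the reactant end of the path, then N8 with a charge of -0.05 e at the transition state.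

The bond orders also place the saddle point between the two ends of the path. C7-N11 has covered 24% of the way to its product bond order, and N8-C2 has covered 24% of the way to its product bond order. On average the two breaking bonds stand at 24% of their change in bond order, with a synchronicity of 0.99 at the transition state. At the transition state, N8-C2 and C7-N11 are about equally far along. On where the saddle point stands along the path, the blind forecast that the transition state would be early holds: the transition state is early.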